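Start with the drawing, because everything you need for the first part is in it: `CC(=O)O/[CH:2]=[CH:1]/[CH:6]=[CH:7]/C.FC(F)[CH:5]=[O:8]>>CC(=O)O[C@H:2]1[CH:1]=[CH:6][C@@H:7](C)[O:8][C@@H:5]1C(F)F`. What sits on the reacting atoms? In the chain of four carbons C2, C1, C6, C7, the end atom C2 bears an acetoxy group through its oxygen, and the other end atom, C7, bears a methyl group. In the partner, C5 is the aldehyde carbon, it carries the difluoromethyl group, and O8 is its carbonyl oxygen.

Which bonds must change? Compare the two sides. C2-C5 forms and C7-O8 forms, and these two new bonds close a ring of six atoms in the product. C1-C6 rises to a double bond, while C2-C1 and C6-C7 each drop to a single bond. C5-O8 drops to a single bond as well.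

As drawn, from left to right, this step is a hetero-Diels-Alder reaction of a diene with a heterodienophile.

The saddle point has the six reacting atoms in a ring, and it is exo, with the difluoromethyl group as the reference group. Its geometry and those of the minima on both sides were optimised at B3LYP-D3(BJ)/def2-SVP. Every other level you meet today is a single point on those structures. So two questions are open for you. How high is the barrier at the geometry's own level? And what number does each of the other levels give?

What follows is electronic energy at B3LYP-D3(BJ)/def2-SVP in the gas phase, with each barrier counted from the separated molecules, wherever nothing else is named. On that footing, the calculation arrives at a barrier of 12.0 kcal/mol at B3LYP-D3(BJ)/def2-SVP in the gas phase, in electronic energy, above the separated molecules.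

Now keep the structures and change the level. What comes out? A single point yields a barrier of 20.8 kcal/mol at B3LYP/6-31G(d)//B3LYP-D3(BJ)/def2-SVP in the gas phase, in electronic energy, above the separated molecules. Next in line stands a barrier of 21.2 kcal/mol at B3LYP/def2-SVP//B3LYP-D3(BJ)/def2-SVP in the gas phase, in electronic energy, above the separated molecules. The last level we try gives a barrier of 16.3 kcal/mol at M06-2X/6-311+G(d,p)//B3LYP-D3(BJ)/def2-SVP in the gas phase, in electronic energy, above the separated molecules.

What about the step as a whole, from the two molecules to the product? The geometry's own level yields a -31.4 kcal/mol reaction energy at B3LYP-D3(BJ)/def2-SVP in the gas phase, in electronic energy, between the separate, relaxed molecules of the two sides. The next level, in the order you know, gives a -23.0 kcal/mol reaction energy at B3LYP/6-31G(d)//B3LYP-D3(BJ)/def2-SVP in the gas phase, in electronic energy, between the separate, relaxed molecules of the two sides. After it you have a -23.0 kcal/mol reaction energy at B3LYP/def2-SVP//B3LYP-D3(BJ)/def2-SVP in the gas phase, in electronic energy, between the separate, relaxed molecules of the two sides. The last entry is a -34.2 kcal/mol reaction energy at M06-2X/6-311+G(d,p)//B3LYP-D3(BJ)/def2-SVP in the gas phase, in electronic energy, between the separate, relaxed molecules of the two sides.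

Back to the barrier. What is the shift at each level, set against the geometry's own? Take the levels in the order you have just met.

In electronic energy in the gas phase, the change from B3LYP-D3(BJ)/def2-SVP to B3LYP/6-31G(d)//B3LYP-D3(BJ)/def2-SVP raises the barrier, counted from the separated molecules, by 8.8 kcal/mol. Then, in electronic energy in the gas phase, the change from B3LYP-D3(BJ)/def2-SVP to B3LYP/def2-SVP//B3LYP-D3(BJ)/def2-SVP raises the barrier, counted from the separated molecules, by 9.2 kcal/mol. And last, in electronic energy in the gas phase, the change from B3LYP-D3(BJ)/def2-SVP to M06-2X/6-311+G(d,p)//B3LYP-D3(BJ)/def2-SVP raises the barrier, counted from the separated molecules, by 4.3 kcal/mol.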